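Here is the step, as drawn: `COc1ccc(/[N:6]=[CH:2]/[CH:5]=[CH:7]\[O:3][C:9](C)=O)cc1>>COc1ccc([N:6](/[CH:2]=[CH:5]\[CH:7]=[O:3])[C:9](C)=O)cc1`. The forecaster pictured the lone pair on N6 attacking C9 and the bond from C9 to O3 lengthening as it went.

Before I follow that thought any further, I read the drawing for myself. On the left, N6 carries a ring with a methoxy group and has a double bond to C2. C2 is joined to C5. C5 has a double bond to C7. C7 holds O3, and O3 holds the acetyl carbon C9. On the right, N6 holds the ring, C2 and C9. C2 and C5 share a double bond, and C7 and O3 share another. I commit to the bookkeeping now. N6-C9 forms. O3-C9 breaks. C2-C5 rises to a double bond, and so does C7-O3. N6-C2 drops to a single bond, and so does C5-C7. That makes one bond formed, one broken and four shifted in order.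

As drawn, from left to right, this step is a 1,5-shift of an acyl group from oxygen to nitrogen.

Back to the forecaster. It saw the chain as the link that would hold the two ends close together. The forecaster reasoned that the methoxy ring would make N6 a better nucleophile. It expected an amide with a conjugated chain to lie much lower than an imine with an enol ester. The forecaster concluded that the transition state should be early. The forecaster judged that N6-C9 would still be long at that point. O3-C9 should be only modestly stretched there. The forecaster argued that the chain would have to fold and that C9 would have to pyramidalise. It inferred a real barrier from that cost.

I set those expectations down and turn to the calculation. I begin with distances, one bond at a time.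

N6-C9 is the new bond, and I want its finished length as a yardstick. The product has N6-C9 at 1.44 Å at the product end of the path. The saddle point has N6-C9 at 1.85 Å at the transition state. The forecast of 1.92 Å for N6-C9 was 0.07 Å too long, which counts as a hit.

Now the bond that goes. The reactant has O3-C9 at 1.39 Å at the reactant end of the path. The saddle point has O3-C9 at 1.59 Å at the transition state. The forecast of 1.68 Å for O3-C9 was 0.09 Å too long, which counts as a hit.

Next question: how far has each bond come? I need a measure for that. Bond orders are Wiberg bond orders in the IAO basis and charges are IAO charges, at B3LYP-D3(BJ)/def2-SVP. I take the two bonds at the acyl carbon and read an N6-C9 bond order of 0.47 at the transition state beside an O3-C9 bond order of 0.64. I move to the chain. Its two rising bonds show a C2-C5 bond order of 1.26 and a C7-O3 bond order of 1.29. Its two falling bonds show an N6-C2 bond order of 1.60 and a C5-C7 bond order of 1.52. Now I turn those orders into shares of the whole change. N6-C9 stands at 46% of its change in bond order. O3-C9 stands at 35% of its change in bond order. On average the two forming and breaking bonds stand at 41% of their change in bond order. The blind forecast that the transition state would be early does not hold: the transition state is central.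

What about the charges on the three atoms at the reacting centre? I take each atom at both points. The nitrogen starts with a charge of -0.27 e on N6 at the reactant end of the path and reaches a charge of -0.18 e on N6 at the transition state. The oxygen starts with a charge of -0.32 e on O3 at the reactant end of the path and reaches a charge of -0.35 e on O3 at the transition state. The acyl carbon between them starts with a charge of 0.54 e on C9 at the reactant end of the path and reaches a charge of 0.51 e on C9 at the transition state.

That leaves the energies, and I fix the convention before I touch one. What follows is electronic energy with zero-point energy at ωB97X-D/def2-SVP on geometries from B3LYP-D3(BJ)/def2-SVP in the gas phase wherever nothing else is named, with each barrier counted from the minimum at the reactant end of the path. I take the balance of the whole step, and the calculation has a reaction energy in electronic energy with zero-point energy between the minima at the two ends of the path at ωB97X-D/def2-SVP//B3LYP-D3(BJ)/def2-SVP in the gas phase that comes to -5.9 kcal/mol.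

How high is the pass, and does a surrounding medium move it? I check the medium now. Going from the gas phase to the SMD (solvation model based on density) continuum model of toluene at B3LYP-D3(BJ)/def2-SVP, in electronic energy, moves the barrier, counted from the reactant at its lowest located minimum, by 0.6 kcal/mol, which counts as about the same. Going from the gas phase to the SMD (solvation model based on density) continuum model of acetonitrile at B3LYP-D3(BJ)/def2-SVP, in electronic energy, moves the barrier, counted from the reactant at its lowest located minimum, by 0.6 kcal/mol, which counts as about the same.

One item remains, the height of the barrier from one method to the next. Keeping the structures of the saddle point and of the minima on both sides as B3LYP-D3(BJ)/def2-SVP gave them, the barrier in electronic energy with zero-point energy above the minimum at the reactant end of the path in the gas phase is 8.7 kcal/mol at B3LYP-D3(BJ)/def2-SVP, 10.7 kcal/mol at B3LYP/6-31G(d), 12.0 kcal/mol at M06-2X/def2-TZVP, 10.0 kcal/mol at ωB97X-D/6-311+G(d,p) and 9.6 kcal/mol at ωB97X-D/def2-SVP. The blind forecast of 19.0 kcal/mol for the barrier in electronic energy with zero-point energy above the minimum at the reactant end of the path at ωB97X-D/def2-SVP//B3LYP-D3(BJ)/def2-SVP in the gas phase was 9.4 kcal/mol too high.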